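Let us put the reactant on the board, `[H]/N=[C:2]1\O[CH:1]=[C:9](N)[C:8]1=C`, and read it as drawn. It is a five-membered ring made of the oxygen, C1, C9, C8 and C2. C2 sits between the ring oxygen and C8 and carries an exocyclic imine nitrogen with its one hydrogen. C1 is bonded to the oxygen on one side, holds a hydrogen, and is double-bonded to C9. C9 bears the amino group. C8 carries an exocyclic methylene group.

Now the product, `[H]/N=[C:2]1\O[CH:1]1[C:9](N)=[C:8]=C`. Here the oxygen, C1 and C2 make a three-membered ring, and the imine still hangs on C2. C1 carries a side chain, in which C9 keeps its amino group and C8 is double-bonded on both sides, to C9 and to the terminal methylene carbon.

So what must happen is plain from the two drawings. C2-C1 forms. C2-C8 breaks. C9-C8 rises to a double bond, and C9-C1 drops to a single bond. In effect C2 moves from one end of the C1, C9, C8 chain to the other, and the reacting atoms C1, C2, C8 and C9 form a ring of four atoms at the transition state.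

That leaves us with questions. How high is the climb? Where on the way does the transition state lie? How far along are C2-C1 and C2-C8 at chosen points of the path? Does the path pause anywhere?

Before we walk along it, two conventions: the bond orders are of Wiberg's kind, in the IAO basis and the charges are IAO charges. And energies are given in electronic energy at B3LYP-D3(BJ)/def2-SVP in the gas phase, unless something else is named, and a barrier is counted from the minimum at the reactant end of the path.

We start on the reactant side and look at the two bonds at C2, the one to C1 and the one to C8. In the calculation, 24% into the stretch of the path in which the bonds change, the electronic energy at B3LYP-D3(BJ)/def2-SVP in the gas phase stands at 63.6 kcal/mol above the minimum at the reactant end of the path; C2-C1 is 1.87 Å long (bond order 0.18), C2-C8 is 1.67 Å long (0.86).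

What to look at next is where each of these two bonds passes its midpoint. For the new bond, C2-C1 is half changed at 48% of the stretch of the path in which the bonds change. For the old one, C2-C8 is half changed at 57% of that stretch.

Then the saddle point itself. On the same scale, the transition state lies at 62% of that stretch. As a verdict on its position, judged by how far the bond changes have come, the transition state is late.

How much energy does that top cost? The computed profile shows a 92.2 kcal/mol barrier in electronic energy above the minimum at the reactant end of the path at B3LYP-D3(BJ)/def2-SVP in the gas phase. A single-point energy on the same geometry yields a 91.9 kcal/mol barrier in electronic energy above the minimum at the reactant end of the path at ωB97M-V/def2-TZVP//B3LYP-D3(BJ)/def2-SVP in the gas phase.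

Is there a resting place anywhere between the two ends? On that, the path has a single stage.

Finally we go to the product side and look again at the same two distances from C2, now with the three-membered ring in view. There, 98% into the stretch of the path in which the bonds change, the electronic energy at B3LYP-D3(BJ)/def2-SVP in the gas phase stands at 73.3 kcal/mol above the minimum at the reactant end of the path; C2-C1 is 1.48 Å long (bond order 0.92), C2-C8 is 2.32 Å long (0.07).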